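`C[N:8]1[C:6](=[O:2])[C:9](=O)[C:5](Cl)=[C:1]1c1ccc(Cl)cc1>>C/[N:8]=[C:1](\c1ccc(Cl)cc1)[C:5](Cl)=[C:9]=O.[C-:6]#[O+:2]`

`C[N:8]1[C:6](=[O:2])[C:9](=O)[C:5](Cl)=[C:1]1c1c(F)c(F)c(F)c(F)c1F>>C/[N:8]=[C:1](\c1c(F)c(F)c(F)c(F)c1F)[C:5](Cl)=[C:9]=O.[C-:6]#[O+:2]`

Read from left to right, both reactions drawn here are of one class: each is a loss of carbon monoxide from a pyrrole-2,3-dione to an imidoylketene.

The 4-chlorophenyl member and the pentafluorophenyl member share one ring of five atoms: N8, C6, C9, C5 and C1, with C1 bonded back to N8. N8 carries a methyl group. C6 is a carbonyl carbon with its oxygen O2, and its neighbour C9 is a second carbonyl carbon. C5 bears a chlorine atom and is joined to C1 by a double bond. In both members two bonds break, N8-C6 and C6-C9, and no new bond forms between atoms that were apart. The ring opens and C6 departs with O2 as carbon monoxide, in which C6-O2 rises to a triple bond. In the remaining chain, N8-C1 rises to a double bond, C5-C1 drops to a single bond, and C9-C5 rises to a double bond. This chain is the second product: the methyl-bearing N8 is double-bonded to C1, and C5, still bearing its chlorine atom, links C1 to C9, which keeps its oxygen. The one group that differs is the aryl group on C1. In the 4-chlorophenyl member it is a benzene ring with a chlorine atom opposite the carbon attached to C1. In the pentafluorophenyl member, each of the other five ring carbons bears a fluorine atom. C1 is an end of neither breaking bond, and it stands next to N8, an end of N8-C6.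

Two barriers that lie 1.0 kcal/mol or less apart count as too close to call; one set of geometries, from the gas phase, serves both media; all barriers here are electronic energies from one level, B3LYP-D3(BJ)/def2-SVP; both members' barriers are counted from the reactant at its lowest located minimum.

In the gas phase one finds a barrier of 50.6 kcal/mol for the 4-chlorophenyl member and of 48.2 kcal/mol for the pentafluorophenyl member; the pentafluorophenyl member's is the lower by 2.4 kcal/mol.

In a conductor-like polarizable continuum model of toluene the calculation gives 53.5 kcal/mol for the 4-chlorophenyl member and 50.9 kcal/mol for the pentafluorophenyl member; the pentafluorophenyl member's is the lower by 2.6 kcal/mol.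

The change from the gas phase to the conductor-like model of toluene moves the 4-chlorophenyl member's barrier by +2.9 kcal/mol and the pentafluorophenyl member's by +2.7 kcal/mol; with its sign, as the pentafluorophenyl member's barrier less the 4-chlorophenyl member's, the gap reads -2.4 kcal/mol and then -2.6 kcal/mol: a move of 0.2 kcal/mol.

Taking the counted pairs of the class together, 202 pairs of 139 reactions, the median size of a barrier's move is 2.7 kcal/mol, that of a gap's move 0.4 kcal/mol; 0.9 kcal/mol or less holds for eight of ten gaps; of the 139 pairs whose gap is called in the gas phase, the order is kept in the conductor-like model of toluene by 134, turned round by none and too close to call for 5; the count holds this pair too.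

Turning to a further pair of the class, the estimate of the gap in the conductor-like model of toluene is the gap in the gas phase, to within 0.9 kcal/mol in eight cases of ten; against a gap's 0.4 kcal/mol, a barrier's own median move is 2.7 kcal/mol: twice as much or more; these numbers leave aside how near the continuum model comes to the truth.

For this pair the gap's move is 0.2 kcal/mol: within the 0.9 kcal/mol of eight in ten; the order of the two holds, with the pentafluorophenyl member the lower in the gas phase as in the conductor-like model of toluene.

How often such an estimate holds was counted on some computed cases of the class; for further cases it may hold less often.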